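How far along its path does the saddle point of this step lie, and does the step go with its class?

Let us start with the structures and read what stands at each reacting atom: `C1CO[B:8]([CH2:7][CH:2]=[CH2:6])O1.c1coc([CH:5]=[O:1])n1>>c1coc([C@H:5]([CH2:6][CH:2]=[CH2:7])[O:1][B:8]2OCCO2)n1`. On the left stand two molecules. One of them, `[CH2:6]=[CH:2][CH2:7][B:8]1OCCO1`, is a cyclic boronic ester: B8 sits in a five-membered ring of boron, two oxygens and two carbons, and its remaining bond goes to C7. C7 is a methylene carbon; next to it stands C2, a carbon with one hydrogen, and C2 is doubly bonded to C6, a terminal methylene. That makes an allyl group on boron, with the two ring oxygens as the other neighbours of B8. The other molecule, `[O:1]=[CH:5]c1ncco1`, is an aldehyde: C5 carries one hydrogen, is doubly bonded to O1, and has as its third neighbour a carbon of an oxazole ring, the ring carbon that lies between the ring's oxygen and its nitrogen. C5 thus has a five-membered ring with two heteroatoms directly beside it, and O1 is bonded to C5 alone.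

The step drawn here, read from left to right, is an allylboration of an aldehyde.

Now compare the two sides atom by atom. C6, the terminal methylene of the boron compound, ends up bonded to C5, so C6-C5 forms. O1 ends up on boron, so B8-O1 forms. C7 no longer stands on boron, so C7-B8 breaks. Those are the two new bonds and the one that is lost. Three other bonds change order: C2-C7 rises to a double bond, C6-C2 drops to a single bond and O1-C5 drops to a single bond. The allyl group therefore arrives at C5 through the carbon that did not hold boron, and the carbon that did hold boron, C7, is the terminal methylene of the new double bond. In the product, `[CH2:7]=[CH:2][CH2:6][C@H:5]([O:1][B:8]1OCCO1)c1ncco1`, C5 bears four different groups: its hydrogen, the oxazole ring, O1 and C6, and it is drawn with one configuration. O1 now links C5 to B8, and boron keeps its five-membered ring with both oxygens. In the calculation the reacting atoms form a ring of six atoms at the saddle point, in the shape of a chair.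

At B3LYP-D3(BJ)/def2-SVP in the gas phase: electronic energies, counted from the complex of the two partners; a bond's progress is the share made of its change in Wiberg bond order between the path's two ends. 8.2 kcal/mol up to the saddle point, -32.6 kcal/mol from end to end of the path. The saddle point has C6-C5 at 2.27 Å (bond order 0.31), B8-O1 at 1.54 Å (bond order 0.70) and C7-B8 at 1.73 Å (bond order 0.67). There the three forming and breaking bonds have come 41% of their way on the mean; in its class, 67 steps computed alike, the median is 38% and eight of ten lie between 29% and 45%: this step lies inside that span. These steps split at their median reaction energy, -36.4 kcal/mol: the more downhill half has its saddle points at a median of 34%, the other half at 43%: in this class the bonds have come less far at the saddle points of the more downhill steps; this step is of the less downhill half. Its class beside two others computed alike, in the order of their median reaction energies; each gives that median and the median of how far the bonds have come at the saddle points: this step's class, 67 steps: -36.4 kcal/mol, 38%; a transfer of two hydrogens from formic acid to an imine, drawn as one step, 37 steps: -17.3 kcal/mol, 50%; a loss of carbon monoxide from a furan-2,3-dione to an alpha-oxoketene, 158 steps: +18.8 kcal/mol, 69%. On a next step of this step's class allow for 9 points to either side of the class's median: eight of ten or more of its steps lie within that; less far the more downhill that next step is.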